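`O=c1o[cH:8][cH:7][cH:5][c:9]1F.c1coc([C:2]#[CH:1])c1>>O=C1O[C@H:8]2[CH:7]=[CH:5][C@:9]1(F)[C:2](c1ccco1)=[CH:1]2`

`O=c1o[cH:8][cH:7][cH:5][c:9]1Cl.c1coc([C:2]#[CH:1])c1>>O=C1O[C@@H:8]2[CH:7]=[CH:5][C@@:9]1(Cl)[C:2](c1ccco1)=[CH:1]2`

The two reactions shown share their class: either one, taken from left to right as drawn, is a Diels-Alder reaction of a 2-pyrone with an alkyne.

The alkyne is common to both reactions: on the left-hand side of the fluoro member and of the chloro member stands the same terminal alkyne, with a hydrogen on C1 and, on C2, a furan ring joined through the ring carbon next to its oxygen. Beside it stands a pyrone, a six-membered ring with one ring oxygen. The ring oxygen is bonded to C8 and to a carbonyl carbon, the carbonyl carbon is bonded to C9, and C8, C7, C5 and C9 form a chain in that sequence. The right-hand side of each reaction is a single bicyclic molecule in which two bridgehead carbons are joined by three bridges of two atoms each. The bridgeheads are C8 and C9; the bridges are the ring oxygen with the carbonyl carbon, C7 with C5, and C1 with C2. In both members, C9-C2 forms and C8-C1 forms, and no link between two atoms is gone. With the double bonds of the pyrone ring localised, C9-C5 drops to a single bond, C7-C8 drops to a single bond, and C5-C7 rises to a double bond. The triple bond C2-C1 stands as a double bond on the right-hand side. The one group that is changed is the halogen: a fluorine atom in the fluoro member, a chlorine atom in the chloro member. On the left-hand side it stands on C9, an atom whose bonds change. On the right-hand side it stands on that same atom, now the bridgehead that carries the new bond C9-C2.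

The structures of reactants and products were optimised once, at B3LYP-D3(BJ)/def2-SVP, and both levels use them; neither the kind of energy nor the medium changes: each number is an electronic reaction energy in the gas phase; which member has the lower, that is the more negative, reaction energy is said only for differences above 1.0 kcal/mol; right-hand side less left-hand side, taken between the separate, relaxed molecules of the two sides: that is either member's reaction energy.

The fluoro member has a reaction energy of -32.8 kcal/mol at B3LYP/def2-SVP, the chloro member one of -26.9 kcal/mol: a difference of 5.9 kcal/mol, and the fluoro member lies lower.

For the reaction energy at B3LYP-D3(BJ)/def2-SVP the calculation returns -41.2 kcal/mol for the fluoro member and -36.6 kcal/mol for the chloro member; the two differ by 4.6 kcal/mol, with the fluoro member the lower.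

Run the chloro member's reaction forwards and the fluoro member's backwards, on paper: the energy of that exchange is the chloro member's reaction energy less the fluoro member's.

On going from B3LYP/def2-SVP to B3LYP-D3(BJ)/def2-SVP the reaction energy of the fluoro member shifts by -8.4 kcal/mol, the one of the chloro member by -9.7 kcal/mol: the difference goes from +5.9 kcal/mol to +4.6 kcal/mol, a change of 1.3 kcal/mol.

For 533 pairs from 315 reactions of the class, the median sizes are 8.9 kcal/mol for the shift of a reaction energy and 1.1 kcal/mol for the change of a difference; in eight pairs out of ten the change stays at 2.3 kcal/mol or less; of 419 pairs with a lower member at B3LYP/def2-SVP, that member is still the lower at B3LYP-D3(BJ)/def2-SVP in 364, the other one in 4, and the call is too close in 51; this pair was itself counted.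

If the pair is a new one of this class, take the difference as it stands at B3LYP/def2-SVP and use that value at B3LYP-D3(BJ)/def2-SVP: eight pairs out of ten stay within 2.3 kcal/mol; the lower member stays the lower in 364 of 419 pairs that can be ranked; single reaction energies are shifted at least twice as much, 8.9 kcal/mol against 1.1 kcal/mol in the median; the 2.3 kcal/mol reflects how the differences scatter, not how accurate either level is.

For this pair the rule is off by 1.3 kcal/mol, a miss within the 2.3 kcal/mol that covers eight pairs in ten; and the fluoro member keeps the lower reaction energy from B3LYP/def2-SVP to B3LYP-D3(BJ)/def2-SVP.

How often such an estimate holds was counted on some computed cases of the class; for further cases it may hold less often.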